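In `CC(C)(C)[C:3]#[N+:8][CH2-:2].CO[C:7]#[CH:5]>>CO[C:7]1=[CH:5][C:3](C(C)(C)C)=[N:8][CH2:2]1`, a tert-butyl group sits on C3, the carbon next to N8, while C2 is a bare methylene end. On the other partner a methoxy group sits on C7, and C5 carries one hydrogen. Two bonds form, C3-C5 and C2-C7. The drawn product holds a five-membered ring.

The step drawn here, read from left to right, is a 1,3-dipolar cycloaddition of a nitrile ylide to an alkyne.

The forecaster reasoned that the ylide would be a nucleophilic dipole, but was probably mistaken in placing its highest filled orbital mainly on C2, since in such ylides that orbital is usually largest on the nitrile carbon, C3. It reasoned that the oxygen lone pair would leave C7 as the end best able to accept electrons. The forecaster argued that a donor-substituted alkyne should still be a poor partner for such a dipole. The forecaster expected a barrier above that of this dipole with an activated alkyne and below what ordinary alkynes need. The forecaster reasoned that the energy of reaction would come from turning a charge-separated dipole and a triple bond into new bonds inside a ring. It expected a further gain from conjugation between the enol ether double bond and the imine. It concluded that the step would run downhill.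

For the energies, what follows is electronic energy at ωB97M-V/def2-TZVP on geometries from B3LYP-D3(BJ)/def2-SVP in the gas phase, with each barrier counted from the separated molecules, wherever nothing else is named. The calculation places the saddle point at a barrier that comes to 7.5 kcal/mol above the separated molecules, in electronic energy at ωB97M-V/def2-TZVP//B3LYP-D3(BJ)/def2-SVP in the gas phase. Regarding the height of the climb, the blind forecast of 10.0 kcal/mol for the barrier in electronic energy above the separated molecules at ωB97M-V/def2-TZVP//B3LYP-D3(BJ)/def2-SVP in the gas phase proved 2.5 kcal/mol too high.

The next kind of energy carries the zero-point term, and there the step shows a barrier that comes to 8.2 kcal/mol above the separated molecules, in electronic energy with zero-point energy at ωB97M-V/def2-TZVP//B3LYP-D3(BJ)/def2-SVP in the gas phase. The enthalpy of activation is the enthalpy difference between the transition state and its starting point, which adds the zero-point and thermal terms to the electronic energy. In that kind of energy the step has a barrier that comes to 8.0 kcal/mol above the separated molecules, in enthalpy at ωB97M-V/def2-TZVP//B3LYP-D3(BJ)/def2-SVP in the gas phase. Free energy brings a barrier that comes to 19.0 kcal/mol above the separated molecules, in free energy (harmonic, 1 atm) at ωB97M-V/def2-TZVP//B3LYP-D3(BJ)/def2-SVP in the gas phase. The treatment of the low modes yields a barrier that comes to 20.2 kcal/mol above the separated molecules, in free energy (low modes after Grimme, 1 atm) at ωB97M-V/def2-TZVP//B3LYP-D3(BJ)/def2-SVP in the gas phase. A change of standard state leads to a barrier that comes to 17.1 kcal/mol above the separated molecules, in free energy (harmonic, 1 M) at ωB97M-V/def2-TZVP//B3LYP-D3(BJ)/def2-SVP in the gas phase. Both changes in one treatment lead to a barrier that comes to 18.3 kcal/mol above the separated molecules, in free energy (low modes after Grimme, 1 M) at ωB97M-V/def2-TZVP//B3LYP-D3(BJ)/def2-SVP in the gas phase.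

The count can also begin at the complex of the two partners, the minimum at the reactant end of the path. From that minimum the climb is a barrier that comes to 10.9 kcal/mol above the complex of the two partners, in electronic energy at ωB97M-V/def2-TZVP//B3LYP-D3(BJ)/def2-SVP in the gas phase. Counted from the complex of the two partners the barrier in electronic energy at B3LYP-D3(BJ)/def2-SVP in the gas phase is 4.1 kcal/mol higher than counted from the separated molecules. The depth of the complex is no sharp number here: in a double-zeta basis close partners borrow each other's basis functions, and that lowers both the complex and the transition state by a few kcal/mol against the separated molecules. With free energy and the complex as the starting point, the calculation yields a barrier that comes to 14.8 kcal/mol above the complex of the two partners, in free energy (harmonic, 1 atm) at ωB97M-V/def2-TZVP//B3LYP-D3(BJ)/def2-SVP in the gas phase.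

The path ends with a reaction energy of -105.1 kcal/mol between the minima at the two ends of the path, in electronic energy at ωB97M-V/def2-TZVP//B3LYP-D3(BJ)/def2-SVP in the gas phase. The same two minima show a reaction energy of -100.4 kcal/mol between the minima at the two ends of the path, in electronic energy at B3LYP-D3(BJ)/def2-SVP in the gas phase. The separated molecules show a reaction energy of -108.5 kcal/mol between the separate, relaxed molecules of the two sides, in electronic energy at ωB97M-V/def2-TZVP//B3LYP-D3(BJ)/def2-SVP in the gas phase. The blind forecast of -68.0 kcal/mol for the reaction energy in electronic energy between the separate, relaxed molecules of the two sides at ωB97M-V/def2-TZVP//B3LYP-D3(BJ)/def2-SVP in the gas phase proved 40.5 kcal/mol too high.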